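How much does it cost to join the ring nitrogen of this substrate to bromoethane? Here is the drawing: `O=Cc1c(cnc(OC)c1)OCc1c[n:4]ccc1-c1c[nH]nc1.C[CH2:5][Br:6]>>c1[n+:4]([CH2:5]C)cc(COc2c(cc(nc2)OC)C=O)c(c1)-c1c[nH]nc1.[Br-:6]`. The step is a substitution of halide by the ring nitrogen of a pyridine-type ring. The substrate is `c1(cc(ncc1OCc1c(ccnc1)-c1c[nH]nc1)OC)C=O` and the bromoethane is `CCBr`.

Start with what the structures show. One bond forms and one breaks: N4-C5 forms and C5-Br6 breaks. In the product, N4 carries a formal positive charge and Br6 stands alone as bromide. N4 sits in a pyridine ring, and both ring carbons bonded to it carry hydrogen. One ring position further on, a carbon bears the methylene of the link to the second pyridine ring. The carbon opposite N4 bears the pyrazole ring. On the other partner, C5 is a methylene carbon with a methyl group, two hydrogens and Br6. The substrate holds other nitrogens, one in the methoxy-bearing ring and two in the pyrazole, and the drawing leaves them as they are, along with the aldehyde group.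

That leaves several open questions. How close are N4 and C5 at the saddle point, and how stretched is C5-Br6? How much of each bond is there? How straight is the line through N4, C5 and Br6? Which partner gives up charge?

In this text, charges and Wiberg bond orders were computed with GFN2-xTB. For the breaking bond, the computation gives C5-Br6 at 1.96 Å at the reactant end. The saddle point shows lengths of 1.92 Å for N4-C5 and 2.54 Å for C5-Br6 in the transition structure, and the new bond in the product shows N4-C5 of length 1.50 Å at the path's product end. The saddle-point structure has N4-C5 with a bond order of 0.39 at the saddle and C5-Br6 with a bond order of 0.49. The three reacting atoms make an angle N4-C5-Br6 of 164° at the saddle point. As for the charge, the substrate has given up charge at the saddle point, and the bromoethane has taken up charge at the saddle point.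

Now the cost. The energies and geometries rest on a neural network potential named OrbMol v2. The zero is the isolated molecules, in gas-phase electronic energy, unless noted. For this step the calculation gives a barrier that comes to 29.9 kcal/mol. The path was traced from one initial conformer. The potential imitates ωB97M-V with def2-TZVPD.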